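The 2-chlorophenyl member: `C[C:1]1=[C:8](c2ccccc2Cl)[CH2:5][N:3]=[N:2][CH2:9]1>>C[C:1]([C:8](c1ccccc1Cl)=[CH2:5])=[CH2:9].[N:3]#[N:2]`

The fluoro member: `C[C:1]1=[C:8](F)[CH2:5][N:3]=[N:2][CH2:9]1>>C[C:1]([C:8](F)=[CH2:5])=[CH2:9].[N:3]#[N:2]`

Read from left to right, both reactions drawn here are of one class: each is a retro-Diels-Alder loss of dinitrogen from a 3,6-dihydropyridazine to a diene.

Both reactants share one skeleton: a six-membered ring of C1, C8, C5, N3, N2 and C9, with a carbon-carbon double bond between C1 and C8 and a nitrogen-nitrogen double bond between N2 and N3. C5 and C9 are methylene carbons: C5 joins C8 to N3, and C9 joins C1 to N2. C1 carries a methyl group. In each reaction two bonds break, C5-N3 and C9-N2, each a ring bond between a methylene carbon and a nitrogen. C5-C8 rises to a double bond, C1-C9 rises to a double bond, C8-C1 drops to a single bond and N2-N3 rises to a triple bond. The one group that is changed stands on C8: the 2-chlorophenyl member has a benzene ring there, with chlorine on the carbon adjacent to the point of attachment, and the fluoro member has a fluorine atom. C8 is an end of neither breaking bond; it is bonded directly to C5, which is an end of C5-N3. The products are dinitrogen, from N2 and N3, and an open-chain diene built on C5, C8, C1 and C9, with the methyl group on C1 and the changed group on C8.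

Gaps of 1.0 kcal/mol or less are left uncalled; the zero of both barriers is the reactant at its lowest located minimum; the barriers are told in electronic energy, in the gas phase; no structure is optimised anew for either level: the geometries are those of B3LYP-D3(BJ)/def2-SVP. At B3LYP/def2-SVP, the 2-chlorophenyl member has a barrier of 12.0 kcal/mol and the fluoro member one of 10.9 kcal/mol: the fluoro member has the lower one, by 1.1 kcal/mol. For the 2-chlorophenyl member the barrier at B3LYP-D3(BJ)/def2-SVP is 11.7 kcal/mol, for the fluoro member it is 10.7 kcal/mol; with 1.0 kcal/mol between the two, the barriers are too close to call. With the change of level the 2-chlorophenyl member's barrier moves by -0.3 kcal/mol and the fluoro member's by -0.2 kcal/mol; the fluoro member's barrier less the 2-chlorophenyl member's makes a gap of -1.1 kcal/mol before the change and of -1.0 kcal/mol after, a move of 0.1 kcal/mol. For the 315 pairs counted in this class, which 253 reactions make up, the same change of level moves a barrier by 0.4 kcal/mol in the median and a pair's gap by 0.3 kcal/mol, sizes without sign; eight of ten gaps move by 0.8 kcal/mol or less; among the 159 pairs with a called gap at B3LYP/def2-SVP the order is the same at B3LYP-D3(BJ)/def2-SVP for 128, the other way round for 1 and too close to call for 30; the count holds this pair too. As for a further pair of this class, the gap at B3LYP-D3(BJ)/def2-SVP is estimated as the gap at B3LYP/def2-SVP, plus or minus 0.8 kcal/mol in eight cases of ten; the barriers themselves move somewhat further: 0.4 kcal/mol in the median against 0.3 kcal/mol, less than twice as far; how true either level is lies outside these numbers. For this pair the gap's move is 0.1 kcal/mol: within the 0.8 kcal/mol of eight in ten; and the order that is called at B3LYP/def2-SVP cannot be called at B3LYP-D3(BJ)/def2-SVP.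

How often such an estimate holds was counted on some computed cases of the class; for further cases it may hold less often.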